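The bonds to be made and broken in `O=[C:1]([CH:3]=[N+:7]=[N-:6])[CH2:5]F>>[N:6]#[N:7].O=[C:1]=[CH:3][CH2:5]F` are three: C5-C3 forms, while C5-C1 and C3-N7 break. The step drawn here, read from left to right, is a Wolff rearrangement.

The reactant, `O=[C:1]([CH:3]=[N+:7]=[N-:6])[CH2:5]F`, is a diazo ketone built on a chain of three carbons. C1 is the carbonyl carbon: it carries the oxygen and has two carbon neighbours, C3 and C5. C3 is the diazo carbon: it bears one hydrogen and is joined by a double bond to N7, which is in turn joined by a double bond to the terminal nitrogen N6. As drawn, N7 carries a formal positive charge and N6 a formal negative charge. C5 is a methylene carbon bearing the fluorine, so the group on C1 is a fluoromethyl group. At the reacting atoms, then, the substituents are few: oxygen on C1, hydrogen on C3, and fluorine with two hydrogens on C5. The fluorine stands directly on the carbon that changes its partner, and the carbonyl group stands next to the diazo carbon.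

The account of the step can be read from the labels. The fluoromethyl group moves as a unit from C1 to the neighbouring C3: C5-C1 breaks, C5-C3 forms, and C5 keeps its fluorine and both hydrogens. In the same step C3-N7 breaks, which frees the two nitrogen atoms as `[N:6]#[N:7]`, and N7-N6 rises to a triple bond. C1-C3 rises to a double bond. The oxygen stays on C1, and the carbon-oxygen bond is drawn as a double bond on both sides of the arrow. C1 thus becomes the central carbon of the ketene `O=[C:1]=[CH:3][CH2:5]F`, flanked by the oxygen and by C3, and C3 now bears its original hydrogen and the fluoromethyl group. In the reactant the carbon chain runs C5, C1, C3; in the ketene it runs C1, C3, C5. One molecule has become two, and neither product carries a formal charge as drawn.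

Energies are electronic, at B3LYP-D3(BJ)/def2-SVP in the gas phase, counted from the minimum at the reactant end of the path; how far a bond has come means the share made of its change in Wiberg bond order between the path's two ends. 44.5 kcal/mol up to the saddle point, -29.0 kcal/mol from end to end of the path. The saddle point has C5-C3 at 2.20 Å (bond order 0.19), C5-C1 at 1.62 Å (bond order 0.75) and C3-N7 at 2.10 Å (bond order 0.26). There the three forming and breaking bonds have come 40% of their way on the mean; in its class, 90 steps computed alike, the median is 40% and eight of ten lie between 39% and 41%: this step lies at that median. Of these steps the half with a reaction energy of -23.2 kcal/mol or under has its saddle points at a median of 40%, the other half at 40%: in this class the two halves do not part clearly; this step is of the more downhill half. Beside two other classes computed alike, from the most downhill on, each with its median reaction energy and the median of how far the bonds have come at its saddle points: 158 steps of the kind a 1,3-dipolar cycloaddition of an azimine to an alkyne: -51.5 kcal/mol, 30%; this step's own class, 90 steps: -23.2 kcal/mol, 40%; 46 steps of the kind a 1,3-shift of a silyl group from nitrogen to oxygen: +9.2 kcal/mol, 51%. With the geometries unchanged, a better level, ωB97M-V/def2-TZVP, gives this step a barrier of 35.9 kcal/mol. For steps of this kind ωB97M-V/def2-TZVP puts the reaction energy about 10 kcal/mol lower than B3LYP-D3(BJ)/def2-SVP does, which would make it about -39 kcal/mol for this step. At ωB97M-V/def2-TZVP the median reaction energy for this step's class would be about -33 kcal/mol in place of -23.2 kcal/mol.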